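`COc1ccc[c:9]([CH-:2][O:8][CH2:6][CH:4]=[CH2:7])c1`

The question is what the aryl group on C2 does to the barrier of the rearrangement `COc1ccc[c:9]([CH-:2][O:8][CH2:6][CH:4]=[CH2:7])c1>>COc1ccc[c:9]([C@@H:2]([CH2:7][CH:4]=[CH2:6])[O-:8])c1` and of its 2-chlorophenyl counterpart `Clc1cccc[c:9]1[CH-:2][O:8][CH2:6][CH:4]=[CH2:7]>>Clc1cccc[c:9]1[C@@H:2]([CH2:7][CH:4]=[CH2:6])[O-:8]`. As drawn, C2 bears the formal negative charge and is bonded to O8 and to the ring atom C9. O8 links C2 to C6, and C6 is joined through C4 to the terminal alkene carbon C7. The bond C7-C2 forms and C6-O8 breaks, while the formal negative charge passes from C2 to O8. C4-C6 rises to a double bond and C7-C4 drops to a single bond.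

The change sits on the aryl ring, whose atom C9 stands next to the reacting atom C2. In the 2-chlorophenyl member the chlorine stands ortho to C9, and in the 3-methoxyphenyl member the methoxy group stands meta to C9.

The forecaster reasoned that a group stabilising the negative charge on C2 would raise the barrier, since that charge would be moving off carbon towards oxygen. To the forecaster, the ortho chlorine would give the 2-chlorophenyl reactant extra stabilisation through its inductive pull. The forecaster judged that the meta methoxy group would leave the carbanion close to what an unsubstituted phenyl would give. It expected the 3-methoxyphenyl member to have the lower barrier, and it expected a definite gap drawn from that extra stabilisation of the starting carbanion.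

For the energies, unless the sentence names something else, read every energy as electronic energy at ωB97M-V/def2-TZVP on geometries from B3LYP-D3(BJ)/def2-SVP in the gas phase and every barrier as measured from the reactant at its lowest located minimum. Now the order of the two barriers in the calculation: the blind forecast that the 3-methoxyphenyl member would have the lower barrier holds: the barrier in electronic energy above the reactant at its lowest located minimum at ωB97M-V/def2-TZVP//B3LYP-D3(BJ)/def2-SVP in the gas phase for the 2-chlorophenyl member, 12.5 kcal/mol, is higher than that for the 3-methoxyphenyl member, 11.4 kcal/mol. The blind forecast of 1.5 kcal/mol for the gap by which the 3-methoxyphenyl member would lie below the other, both barriers taken in electronic energy above the reactant at its lowest located minimum at ωB97M-V/def2-TZVP//B3LYP-D3(BJ)/def2-SVP in the gas phase, came out 0.4 kcal/mol too large, which counts as a hit. In the calculation, the barrier in electronic energy above the reactant at its lowest located minimum at ωB97M-V/def2-TZVP//B3LYP-D3(BJ)/def2-SVP in the gas phase of the 3-methoxyphenyl member lies 1.1 kcal/mol below that of the 2-chlorophenyl member.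

For the transition states, charges are IAO charges and bond orders are Wiberg bond orders in the IAO basis, at B3LYP-D3(BJ)/def2-SVP. The aryl group stands on C2, one end of the forming bond C7-C2. The questions at each transition state are how far C7-C2 and then C6-O8 have come, and what charge sits on C7, C6, O8 and C2. The two members are about the same in the share of its change in bond order that C7-C2 has made, the share of its change in bond order that C6-O8 has made, the charge on C7, the charge on C6, the charge on O8 and the charge on C2, all at the transition state. Within each member the two bonds can be set side by side: C6-O8 is further along than C7-C2 at the transition state of the 2-chlorophenyl member, and C6-O8 is further along than C7-C2 at the transition state of the 3-methoxyphenyl member. Along the path, the transition state is early in both members. At the end of the step, the reaction energy in electronic energy between the reactant and the product, each at its lowest located minimum at ωB97M-V/def2-TZVP//B3LYP-D3(BJ)/def2-SVP in the gas phase for the 3-methoxyphenyl member, -23.8 kcal/mol, is lower than that for the 2-chlorophenyl member, -22.6 kcal/mol. Last, the barrier in electronic energy above the reactant at its lowest located minimum at B3LYP-D3(BJ)/def2-SVP in the gas phase for the 2-chlorophenyl member, 6.4 kcal/mol, and that for the 3-methoxyphenyl member, 5.5 kcal/mol, are about the same.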